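Look at the two molecules before you think about any energy. The first is `C[C:8](=[CH2:4])[C:3](C)=[O:9]`. In it C4 is a methylene end joined to C8, C8 carries a methyl group and is joined to C3, and C3 carries a second methyl group and the carbonyl oxygen O9. The second molecule is `C1[CH:6]=[CH:5]1`, a ring of three carbons in which C5 and C6 share the double bond and each bears one hydrogen; the third ring carbon is a methylene group.

What has to happen? The whole change is `C[C:8](=[CH2:4])[C:3](C)=[O:9].C1[CH:6]=[CH:5]1>>C[C:8]1=[C:3](C)[O:9][C@@H:5]2C[C@@H:6]2[CH2:4]1`. Two bonds form: C4-C6 is a new bond, and O9-C5 is a new bond. Between them, C4-C8 drops to a single bond, C8-C3 rises to a double bond, C3-O9 drops to a single bond, and C6-C5 drops to a single bond. The product is `CC1=C(C)O[C@@H]2C[C@@H]2C1`.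

Where is the fork, then? You will find the same bonds and the same product on both branches. The two paths go by the names exo and endo, after the shape of the transition state, and in each the reacting atoms form a ring of six atoms.

What would you say from the structures alone? A forecaster who saw no number tried it. The forecaster reasoned that the small ring bears only hydrogens on its two reacting carbons, so that repulsion should separate the two approaches only slightly. It reasoned that an attractive contact of the methylene hydrogens with the four-atom partner would help the endo shape. It thought that the bent bonds of the small ring would lend some density in that arrangement too. The forecaster argued that the two methyl groups would come near the methylene group in the endo shape and should take back part of that advantage. The forecaster judged that the endo path would have the lower barrier, and that the gap should be small.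

You need a convention for the energies now: unless something else is named, an energy here is an electronic energy at ωB97M-V/def2-TZVP on geometries from B3LYP-D3(BJ)/def2-SVP in the gas phase, and a barrier is counted from the separated molecules. On the order of the two barriers, the blind forecast that the endo path would have the lower barrier holds: the barrier in electronic energy above the separated molecules at ωB97M-V/def2-TZVP//B3LYP-D3(BJ)/def2-SVP in the gas phase on the exo path, 18.8 kcal/mol, is higher than that on the endo path, 14.9 kcal/mol. As for its size, the blind forecast of 1.5 kcal/mol for the gap by which the endo path would lie below the other, both barriers taken in electronic energy above the separated molecules at ωB97M-V/def2-TZVP//B3LYP-D3(BJ)/def2-SVP in the gas phase, came out 2.4 kcal/mol too small.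

How far apart do the two saddle points lie on the common zero? In the calculation, the barrier in electronic energy above the separated molecules at ωB97M-V/def2-TZVP//B3LYP-D3(BJ)/def2-SVP in the gas phase of the endo path lies 3.9 kcal/mol below that of the exo path. The verdict follows: the endo path is favoured over the exo path, of the paths computed.

Does the far side of the reaction tell the paths apart? Here the reaction energy in electronic energy between the separate, relaxed molecules of the two sides at ωB97M-V/def2-TZVP//B3LYP-D3(BJ)/def2-SVP in the gas phase on the exo path, -51.2 kcal/mol, and that on the endo path, -51.2 kcal/mol, are about the same.

Now go inside the transition states, with one note on terms: the bond orders are of Wiberg's kind, in the IAO basis and the charges are IAO charges, at B3LYP-D3(BJ)/def2-SVP. On position along the path, the transition state is early in both paths. A good deal is shared, for the two paths are about the same in the mean share of their change in bond order that the two forming bonds have made, the charge on O9, the charge on C6, the charge on C5 and the synchronicity, all at the transition state. What about the two new bonds on the endo side? There C4-C6 is further along than O9-C5 at the endo transition state. The methylene end of the four-atom partner is the next place to look. The optimised structures show a charge of -0.20 e on C4 at the exo transition state and a charge of -0.22 e on C4 at the endo transition state.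

One last question: what do the barriers look like at the level of the geometries themselves? There the barrier in electronic energy above the separated molecules at B3LYP-D3(BJ)/def2-SVP in the gas phase on the exo path, 11.6 kcal/mol, is higher than that on the endo path, 8.1 kcal/mol.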